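`CC(C)(C)[C:7]([O:3][CH2:4][CH:8]=[CH2:6])=[S:2]>>CC(C)(C)[C:7](=[O:3])[S:2][CH2:6][CH:8]=[CH2:4]`

`COc1ccc([C:7]([O:3][CH2:4][CH:8]=[CH2:6])=[S:2])cc1>>COc1ccc([C:7](=[O:3])[S:2][CH2:6][CH:8]=[CH2:4])cc1`

One class holds both reactions shown: taken from left to right as drawn, either one is a [3,3] rearrangement of an O-allylic thiono compound to the S-allylic thiolo compound, drawn as one step.

The single change between the two structures is the group on C7: tert-butyl in the tert-butyl member, 4-methoxyphenyl in the 4-methoxyphenyl member. On the left-hand side of each reaction stands the thiono compound: C7 carries S2 by a double bond and O3 by a single bond, O3 carries the allyl chain at C4, and in that chain C4 is singly bonded to C8 and C8 doubly bonded to C6. On the right-hand side stands the thiolo compound, with the allyl chain on sulfur. In both reactions the right-hand side has the bond S2-C6, absent on the left-hand side, and O3-C4 is gone. C7-O3 rises to a double bond and S2-C7 drops to a single bond. C4-C8 rises to a double bond and C8-C6 drops to a single bond. The changed group sits on C7, one of the atoms whose bonds change, on both sides of each reaction: in the tert-butyl member through its quaternary carbon, in the 4-methoxyphenyl member through a ring carbon, with the methoxy group at the para position of the ring.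

A reaction energy is, for both members, the difference between the reactant and the product, each at its lowest located minimum, left-hand side subtracted from right-hand side; neither the kind of energy nor the level changes: each number is an electronic reaction energy at B3LYP-D3(BJ)/def2-SVP; the four numbers rest on the structures optimised in the gas phase; reaction energies are ranked with their signs, the more negative being the lower, and not ranked at 1.0 kcal/mol or less apart.

In the gas phase, -12.3 kcal/mol is computed as the reaction energy of the tert-butyl member, -10.8 kcal/mol as that of the 4-methoxyphenyl member: the tert-butyl member is lower in reaction energy by 1.5 kcal/mol.

The reaction energies in a conductor-like polarizable continuum model of toluene are -12.6 kcal/mol (the tert-butyl member) and -11.0 kcal/mol (the 4-methoxyphenyl member): a difference of 1.6 kcal/mol, and the tert-butyl member lies lower.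

The 4-methoxyphenyl member's reaction energy less the tert-butyl member's equals the energy of an exchange on paper, in which the 4-methoxyphenyl member's reaction runs forwards and the tert-butyl member's backwards.

The shifts from the gas phase to the conductor-like model of toluene are -0.3 kcal/mol (the tert-butyl member) and -0.2 kcal/mol (the 4-methoxyphenyl member): the difference goes from +1.5 kcal/mol to +1.6 kcal/mol, a change of 0.1 kcal/mol.

From 121 reactions of this class 143 pairs were formed and counted: by size, reaction energies shift by 0.2 kcal/mol in the median and differences change by 0.2 kcal/mol; eight in ten differences change by no more than 0.3 kcal/mol; 64 pairs can be ranked in the gas phase, and in the conductor-like model of toluene the ranking is unchanged in 57, reversed in none and lost, as too close, in 7; this pair was itself counted.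

If a further pair from the class is to be judged, estimate the difference in the conductor-like model of toluene by the one in the gas phase; eight times out of ten the two lie within 0.3 kcal/mol; in 57 of the 64 ranked pairs the lower member stays the same; single reaction energies are shifted no more than differences in this class: 0.2 kcal/mol against 0.2 kcal/mol in the median; the counts compare one setting with the other and give no verdict on the continuum model.

Carried over unchanged, this pair's difference would be off by 0.1 kcal/mol, within the 0.3 kcal/mol allowed; and the tert-butyl member keeps the lower reaction energy from the gas phase to the conductor-like model of toluene.

How often such an estimate holds was counted on some computed cases of the class; for further cases it may hold less often.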